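Question: from the structures alone, how high is the barrier for the loss of carbon dioxide from `C[C:2]1(C)[O:6][C:5](=O)[C:4]1(C)O`, how long are the two breaking bonds at the saddle point, and where on the path does that saddle point lie?

The forecaster thought of a ring opening in which a four-membered lactone gives up carbon dioxide. The drawn structures show what must happen. The ring is made of C2, C4, C5 and O6. C2 bears two methyl groups, C4 bears a methyl group and a hydroxyl group, and C5 is the carbonyl carbon. The C4-C5 bond breaks and the C2-O6 bond breaks. What remains is the enol `CC(C)=C(C)O`, beside `O=C=O`.

On the energy, the forecaster reasoned that the reaction should release energy overall. It reasoned that a small ring opening through a four-centre arrangement would nonetheless ask for strong heating, and it guessed the barrier from that. The forecaster argued that the two methyl groups on C2 would support positive character on that carbon as the carbon-oxygen bond stretches. The forecaster assumed that the hydroxyl group on C4 could feed lone-pair density toward the new double bond as C4 parts from C5. Both effects, it reasoned, should bring the barrier down somewhat and should let the carbon-oxygen bond stretch further than the carbon-carbon bond. The forecaster therefore expected C2-O6 to be the more stretched of the two at the saddle point. The forecaster judged that both ring bonds would be broken in substantial part yet incompletely there, and it concluded that the transition state should be central.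

Now the geometry. The optimised lactone starts with C4-C5 at 1.54 Å at the reactant end of the path and C2-O6 at 1.49 Å. At the saddle point, where the reacting atoms form a ring of four atoms, the carbon-carbon bond is found as C4-C5 at 1.68 Å at the transition state. The forecast of 1.95 Å for C4-C5 came out 0.27 Å too long. The carbon-oxygen bond of the ring appears there as C2-O6 at 2.25 Å. For this second distance, the forecast of 2.15 Å for C2-O6 came out 0.10 Å too short, which counts as a hit.

The next question is how far each bond has changed electronically. A convention is needed here: by bond order is meant the Wiberg bond order in the IAO basis, by charge the IAO charge, at B3LYP-D3(BJ)/def2-SVP. The saddle point carries a C4-C5 bond order of 0.66 at the transition state and a C2-O6 bond order of 0.16. Counted as progress, C4-C5 has covered 26% of the way to its product bond order, while C2-O6 has covered 81% of the way to its product bond order. The other two bonds of the ring show a C4-C2 bond order of 1.11 and a C5-O6 bond order of 1.47. As for the sequence, along the path C2-O6 changes before C4-C5, and the path has a single stage. The ring oxygen has a charge of -0.37 e on O6 at the reactant end of the path and a charge of -0.54 e on O6 at the transition state. The dimethyl-bearing carbon has a charge of 0.23 e on C2 at the reactant end of the path and a charge of 0.28 e on C2 at the transition state. Averaged over the pair, the two breaking bonds have made 54% of their change in bond order on average. On the position of the saddle point along the path, the blind forecast that the transition state would be central holds: this is a central transition state.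

Last comes the energy, and its convention must be fixed beforehand: what follows is electronic energy at ωB97M-V/def2-TZVP on geometries from B3LYP-D3(BJ)/def2-SVP in the gas phase wherever nothing else is named, with each barrier counted from the minimum at the reactant end of the path. For the step as a whole the calculation finds a -12.1 kcal/mol reaction energy in electronic energy between the minima at the two ends of the path at ωB97M-V/def2-TZVP//B3LYP-D3(BJ)/def2-SVP in the gas phase. Two other functionals serve as a check on the height of the saddle point. One yields a barrier of 29.5 kcal/mol in electronic energy above the minimum at the reactant end of the path at B3LYP-D3(BJ)/def2-SVP in the gas phase. The other yields a barrier of 35.2 kcal/mol in electronic energy above the minimum at the reactant end of the path at M06-2X/def2-TZVP//B3LYP-D3(BJ)/def2-SVP in the gas phase. The reference value is a barrier of 34.4 kcal/mol in electronic energy above the minimum at the reactant end of the path at ωB97M-V/def2-TZVP//B3LYP-D3(BJ)/def2-SVP in the gas phase. Regarding that height, the blind forecast of 36.0 kcal/mol for the barrier in electronic energy above the minimum at the reactant end of the path at ωB97M-V/def2-TZVP//B3LYP-D3(BJ)/def2-SVP in the gas phase came out 1.6 kcal/mol too high, which counts as a hit.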